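`C[C:4]([CH3:6])=[C:7](C)[C:9](C1OCCO1)=[O:2]`

How does this enone move a hydrogen from a methyl group onto its own oxygen, and what does the climb look like?

Let us begin with what the drawing shows. C4 carries two methyl groups, and one of them is C6, the carbon that holds H6. C4 is doubly bonded to C7, which bears a methyl group of its own and the carbonyl carbon C9. C9 holds the oxygen O2 and a dioxolane ring. Here is the step: `C[C:4]([CH3:6])=[C:7](C)[C:9](C1OCCO1)=[O:2]>>C[C:4](=[CH2:6])/[C:7](C)=[C:9](/C1OCCO1)[OH:2]`. The step drawn here, read from left to right, is a [1,5] sigmatropic shift of hydrogen from a methyl group, cis to the carbonyl group, to the oxygen of an enone or enal, giving a dienol.

Now read the two sides against each other. H6-C6 breaks and H6-O2 forms. C6-C4 rises to a double bond, C4-C7 drops to a single bond, C7-C9 rises to a double bond and C9-O2 drops to a single bond.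

What would one expect from these structures alone? The forecaster mistook the C6 methyl group, which is in fact allylic, for an unactivated one, and reasoned that a carbon-hydrogen bond on it had to break, and that this would weigh on the barrier. The forecaster reasoned that the dienol would be less stable than the ketone, and that this would push the transition state late, toward the product side. The forecaster reasoned that bond breaking and bond making would run in one motion through one saddle point, so the path should run in one stage. The forecaster expected H6-C6 to change before H6-O2.

Now let us walk the path as the calculation draws it. What follows is electronic energy at B3LYP-D3(BJ)/def2-SVP in the gas phase, with each barrier counted from the minimum at the reactant end of the path, wherever nothing else is named. The charges are IAO charges and the bond orders are of Wiberg's kind, in the IAO basis.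

Begin with H6 and its two neighbours, C6 and O2: 1% into the stretch of the path in which the bonds change, the electronic energy at B3LYP-D3(BJ)/def2-SVP in the gas phase stands at 8.8 kcal/mol above the minimum at the reactant end of the path; H6-O2 is 1.87 Å long (bond order 0.04), H6-C6 is 1.10 Å long (0.89).

Where does the transition state lie? 44% of the stretch of the path in which the bonds change lies before the transition state. Look again at H6-C6 and H6-O2: 44% into the stretch of the path in which the bonds change, the electronic energy at B3LYP-D3(BJ)/def2-SVP in the gas phase stands at 26.6 kcal/mol above the minimum at the reactant end of the path; H6-O2 is 1.24 Å long (bond order 0.42), H6-C6 is 1.39 Å long (0.43).

How high is the climb? The calculation gives a barrier that comes to 29.6 kcal/mol above the minimum at the reactant end of the path, in electronic energy at ωB97M-V/def2-TZVP//B3LYP-D3(BJ)/def2-SVP in the gas phase. Beside it stands a barrier that comes to 26.6 kcal/mol above the minimum at the reactant end of the path, in electronic energy at B3LYP-D3(BJ)/def2-SVP in the gas phase. The blind forecast of 45.0 kcal/mol for the barrier in electronic energy above the minimum at the reactant end of the path at B3LYP-D3(BJ)/def2-SVP in the gas phase came out 18.4 kcal/mol too high.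

How many stages does the path run in? The blind forecast that the path would run in one stage holds: the path runs in one stage.

Do the two bonds to H6 change together or one after the other? H6-C6 reaches half of its change at 42% of the stretch of the path in which the bonds change, and H6-O2 reaches half of its change at 43% of that stretch. H6-C6 and H6-O2 are about equally far along at the transition state. The blind forecast that H6-C6 would change before H6-O2 along the path stays open: the calculation does not settle it.

On the place of the saddle point, the blind forecast that the transition state would be late does not hold: the two forming and breaking bonds have made 54% of their change in bond order at the transition state, on average: by that measure (under 40% early, over 60% late) it is central; where it lies on the way, in per cent of the stretch, is another measure.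

Stay with H6-O2 and H6-C6 once more: 98% into the stretch of the path in which the bonds change, the electronic energy at B3LYP-D3(BJ)/def2-SVP in the gas phase stands at 15.4 kcal/mol above the minimum at the reactant end of the path; H6-O2 is 0.98 Å long (bond order 0.76), H6-C6 is 1.88 Å long (0.07). The path goes on beyond the point at 98% of that stretch: the energy there is still 4.8 kcal/mol above the minimum at the product end of the path. The step carries a reaction energy that comes to 10.6 kcal/mol between the minima at the two ends of the path, in electronic energy at B3LYP-D3(BJ)/def2-SVP in the gas phase.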